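`FC(F)[C:3]#[N+:2][S-:6].c1coc([C:8]2=[CH:5]CCC2)n1`

A difluoromethyl group sits on C3 and an oxazole ring on C8 in the reaction `FC(F)[C:3]#[N+:2][S-:6].c1coc([C:8]2=[CH:5]CCC2)n1>>FC(F)[C:3]1=[N:2][S:6][C@:8]2(c3ncco3)CCC[C@H:5]12`. C3 stands at one end of a chain of three atoms, C3, N2 and S6. This partner is a nitrile sulfide: a triple bond joins C3 and N2, N2 bears a formal positive charge, and the terminal S6 bears a formal negative charge. S6 carries no substituent, so the difluoromethyl group is the one group on the chain. In the other partner, C5 and C8 are the two carbons of the double bond in a five-membered carbocycle. C8 has no hydrogen; its oxazole ring is attached through the ring carbon that lies between the oxygen and the nitrogen. C5 carries one hydrogen. Each partner therefore offers two ends: C3 and S6 on the chain, C5 and C8 on the alkene. When the ends of the chain join the ends of the alkene, a new ring closes. As drawn, C3-C5 forms and S6-C8 forms, so the sulfur end goes to the carbon bearing the oxazole ring and the carbon end goes to the carbon bearing hydrogen. N2 gains no new neighbour and stays between C3 and S6. In the product, C3 and N2 are joined by a double bond, and no formal charge remains on N2 or S6. C5-C8 drops to a single bond. The product is bicyclic: a five-membered ring of one sulfur, one nitrogen and three carbons shares C5-C8 with the carbocycle. C5 and C8 are stereocentres as drawn. The oxazole ring stays on C8 and the difluoromethyl group stays on C3, and neither group has a bond that changes in this cycloaddition.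

Each number in a solvent rests on single points at the gas-phase geometries, in electronic energy at B3LYP-D3(BJ)/def2-SVP, and is set against the gas phase; the barrier is counted from the complex of the two partners; up to 0.5 kcal/mol counts as about the same. For this cycloaddition the calculation finds a barrier of 5.5 kcal/mol in the gas phase. With the conductor-like model, acetonitrile raises the barrier by 1.3 kcal/mol; toluene raises it by 0.6 kcal/mol. With SMD, acetonitrile raises the barrier by 1.7 kcal/mol; toluene raises it by 1.2 kcal/mol. Between the conductor-like model and SMD the barrier differs most for toluene: by 0.6 kcal/mol, SMD's being the higher. By charge is meant the IAO charge. The labelled atoms are C3, N2 and S6 of the chain and the alkene carbons C5 and C8; at them C3-C5 and S6-C8 form, C3-N2 passes from triple to double as drawn, and C5-C8 drops to a single bond. Signs aside, the labelled atoms bear about as much charge at the transition state as at the reactant end of the path. In every 100 steps computed alike whose labelled atoms bear about as much charge, signs aside, at the transition state, acetonitrile in the conductor-like model lowers the barrier in 51, raises it in 16 and leaves it about the same in 33: this step belongs to the 16 with the higher barrier; in SMD acetonitrile raises this step's barrier.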